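`C=C(C)/[C:1](N)=[N:9]\[C:4](=O)[NH2:6]`

C1 carries an isopropenyl group and an amino group and is double-bonded to N9, while C4, on the other side of N9, carries the carbonyl oxygen and the amino group N6: `C=C(C)/[C:1](N)=[N:9]\[C:4](=O)[NH2:6]>>C=C(C)[C:1](N)([N:9]=[C:4]=O)[NH2:6]`. The class of this step gathers steps that start from one molecule, drawn from a public data set and recomputed alike, in each of which, as here, a carbon-nitrogen bond forms, a carbon-nitrogen bond breaks, a carbon-nitrogen single bond becomes a double bond and a carbon-nitrogen double bond becomes a single bond. Of a structure only the changing bonds, and which of them have an atom in common, decide on membership; 10 non-hydrogen atoms is the largest member's size. The reactant is a single open-chain molecule in which N9 bears no hydrogen and links C1 to C4. Each of C1 and C4 has two nitrogen neighbours as drawn, and the carbon-carbon double bond of the isopropenyl group stands directly next to C1, with a methyl group on its inner carbon. In this step the amino group N6 passes from C4 to C1. C1-N6 forms and C4-N6 breaks. C1-N9 drops to a single bond, and C4-N9 rises to a double bond. At the saddle point the reacting atoms C1, N9, C4 and N6 form a ring of four atoms. The product has C1 as a carbon with four neighbours, bearing two amino groups, the isopropenyl group and N9, and it has a new isocyanate group, in which C4 bears N9 and the oxygen, each by a double bond. Electronic energies in the gas phase, barriers from the minimum at the reactant end of the path; both levels on geometries from B3LYP-D3(BJ)/def2-SVP. Between M06-2X/def2-TZVP and ωB97M-V/def2-TZVP this step's barrier moves by -1.4 kcal/mol: from 44.5 kcal/mol to 43.1 kcal/mol. That move has a median of -1.6 kcal/mol in its class (116 steps computed alike) and runs from -2.4 kcal/mol to -0.6 kcal/mol in eight of ten: this step lies inside that span. The barrier at ωB97M-V/def2-TZVP of a next step computed alike is estimated by its barrier at M06-2X/def2-TZVP with the class's median added, give or take 1.0 kcal/mol: of the steps counted, eight of ten or more bear that out. Taken as it is, this step's barrier at M06-2X/def2-TZVP misses the one at ωB97M-V/def2-TZVP by 1.4 kcal/mol; with the median added it reads 42.9 kcal/mol and misses by 0.2 kcal/mol: within the allowance. The 116 steps counted include this step.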